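The bonds to be made and broken can be read off the drawn reaction, `c1csc([C:1]#[N+:9][O-:2])c1.C[Se][CH:3]=[CH2:8]>>C[Se][C@H:3]1[O:2][N:9]=[C:1](c2cccs2)[CH2:8]1`. C1-C8 and O2-C3 form, and no bond breaks outright. C8-C3 drops to a single bond. C1-N9 is drawn triple on the left and double on the right. Five atoms, C1, N9, O2, C3 and C8, make up the new ring of the product; the thiophene ring stands on C1, and the selenium atom with its methyl group stands on C3. As drawn, from left to right, this step is a 1,3-dipolar cycloaddition of a nitrile oxide to an alkene.

How high is the saddle point between these structures, and is that height one number or several? A barrier has to be quoted in some kind of energy, from some zero, by some method. Unless something else is named, an energy here is an electronic energy at ωB97M-V/def2-TZVP on geometries from B3LYP-D3(BJ)/def2-SVP in the gas phase and a barrier is counted from the separated molecules. On that convention the calculation gives the step a barrier of 12.5 kcal/mol at ωB97M-V/def2-TZVP//B3LYP-D3(BJ)/def2-SVP in the gas phase, in electronic energy, above the separated molecules.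

What happens to this number as the kind of energy changes? Counted with zero-point energy, the step has a barrier of 13.1 kcal/mol at ωB97M-V/def2-TZVP//B3LYP-D3(BJ)/def2-SVP in the gas phase, in electronic energy with zero-point energy, above the separated molecules. Beside it stands the shift on the geometry's own method: going from electronic energy to electronic energy with zero-point energy at B3LYP-D3(BJ)/def2-SVP in the gas phase moves the barrier, counted from the separated molecules, by 0.6 kcal/mol: the two values count as about the same. The next kind gives a barrier of 12.9 kcal/mol at ωB97M-V/def2-TZVP//B3LYP-D3(BJ)/def2-SVP in the gas phase, in enthalpy, above the separated molecules, and as a shift, going from electronic energy to enthalpy at B3LYP-D3(BJ)/def2-SVP in the gas phase moves the barrier, counted from the separated molecules, by 0.4 kcal/mol: the two values count as about the same.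

And in free energy? Here the step has a barrier of 25.0 kcal/mol at ωB97M-V/def2-TZVP//B3LYP-D3(BJ)/def2-SVP in the gas phase, in free energy (harmonic, 1 atm), above the separated molecules. As a shift, going from electronic energy to free energy (harmonic, 1 atm) at B3LYP-D3(BJ)/def2-SVP in the gas phase raises the barrier, counted from the separated molecules, by 12.5 kcal/mol. Another treatment of the low modes brings a barrier of 26.3 kcal/mol at ωB97M-V/def2-TZVP//B3LYP-D3(BJ)/def2-SVP in the gas phase, in free energy (low modes after Grimme, 1 atm), above the separated molecules.

One choice remains within free energy. The standard state is the reference pressure or concentration at which each species is taken to be present, and for a dissolved species it is a reference concentration. With the other standard state, the harmonic treatment brings a barrier of 23.1 kcal/mol at ωB97M-V/def2-TZVP//B3LYP-D3(BJ)/def2-SVP in the gas phase, in free energy (harmonic, 1 M), above the separated molecules. The treatment of low modes after Grimme then brings a barrier of 24.4 kcal/mol at ωB97M-V/def2-TZVP//B3LYP-D3(BJ)/def2-SVP in the gas phase, in free energy (low modes after Grimme, 1 M), above the separated molecules.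

What if the geometries stay as they are and only the method for the energy changes? With the saddle point and the minima on both sides kept as optimised at B3LYP-D3(BJ)/def2-SVP, the barrier in electronic energy above the separated molecules in the gas phase comes to 7.6 kcal/mol at B3LYP-D3(BJ)/def2-SVP, 12.4 kcal/mol at B3LYP/6-31G(d), 5.6 kcal/mol at B3LYP-D3(BJ)/6-31G(d), 15.2 kcal/mol at M06-2X/def2-TZVP and 12.5 kcal/mol at ωB97M-V/def2-TZVP. Taken one at a time against the method of the geometries, in electronic energy in the gas phase, the change from B3LYP-D3(BJ)/def2-SVP to B3LYP/6-31G(d)//B3LYP-D3(BJ)/def2-SVP raises the barrier, counted from the separated molecules, by 4.8 kcal/mol. In the second case, in electronic energy in the gas phase, the change from B3LYP-D3(BJ)/def2-SVP to B3LYP-D3(BJ)/6-31G(d)//B3LYP-D3(BJ)/def2-SVP lowers the barrier, counted from the separated molecules, by 2.0 kcal/mol. In the third, in electronic energy in the gas phase, the change from B3LYP-D3(BJ)/def2-SVP to M06-2X/def2-TZVP//B3LYP-D3(BJ)/def2-SVP raises the barrier, counted from the separated molecules, by 7.6 kcal/mol.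

Where does the step lead once the ring has closed? The step has a -46.6 kcal/mol reaction energy at ωB97M-V/def2-TZVP//B3LYP-D3(BJ)/def2-SVP in the gas phase, in electronic energy, between the minima at the two ends of the path. It also has a -37.1 kcal/mol reaction energy at B3LYP-D3(BJ)/def2-SVP in the gas phase, in electronic energy, between the minima at the two ends of the path.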